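Two groups sit next to the reacting atoms of `CC(C)(C)C[S:9][O:1][CH2:7][C:6]#[C:5]C`: on sulfur S9 a neopentyl group, which is a methylene carrying a tert-butyl group, and on alkyne carbon C5 a methyl group. As drawn, this molecule goes to `CC(C)(C)C[S@@:9]([C:5](C)=[C:6]=[CH2:7])=[O:1]`. The step drawn here, read from left to right, is a [2,3]-sigmatropic rearrangement of a propargylic sulfenate to an allenyl sulfoxide.

Start with what the chemist has in the bottle. S9 has two single bonds, one to the neopentyl methylene and one to O1. O1 is singly bonded to C7, a methylene carbon with two hydrogens. C7 is singly bonded to C6, and C6 shares the triple bond with C5. The chain that reacts therefore runs S9, O1, C7, C6, C5, and its two end atoms, S9 and C5, have no bond between them in the starting material. The neopentyl group and the methyl group stay as drawn on both sides of the arrow: none of their own bonds appears in the change.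

One bond forms: C5-S9, which joins the two ends of the chain. One bond breaks: C7-O1 is lost, and the oxygen is left on sulfur alone. Three further bonds change order. C6-C7 rises to a double bond, O1-S9 rises to a double bond, and C5-C6 drops from a triple to a double bond. At the saddle point, the reacting atoms form a ring of five atoms.

New in the product are an allene with a methylene end at C7 and a sulfoxide sulfur S9 that now bears O1, the neopentyl group and C5, drawn with one defined configuration.

Electronic energies in the gas phase, barriers from the reactant at its lowest located minimum; both levels on geometries from B3LYP-D3(BJ)/def2-SVP. This step's barrier is 23.3 kcal/mol at B3LYP-D3(BJ)/def2-SVP and 24.2 kcal/mol at ωB97M-V/def2-TZVP: it moves by +0.9 kcal/mol. Eight of ten of the 42 steps of its class computed alike show a move between +0.2 kcal/mol and +3.6 kcal/mol, with a median of +1.7 kcal/mol: this step lies inside that span. What to allow for on a next step of this class computed alike: 1.9 kcal/mol around the barrier at B3LYP-D3(BJ)/def2-SVP with the class's median added, as in eight of ten or more of these steps. This step's own sum, 25.0 kcal/mol, misses its barrier at ωB97M-V/def2-TZVP by 0.8 kcal/mol: within the allowance; without the median added the miss is 0.9 kcal/mol; this step is itself among the 42 steps counted.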